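A: The bonds to make and break in `C[Se@@:1](=[O:4])[CH2:8]/[CH:6]=[CH:2]/c1cccc(C(F)(F)F)c1>>C[Se:1][O:4][C@@H:2](c1cccc(C(F)(F)F)c1)[CH:6]=[CH2:8]` are C2-O4, which forms, and C8-Se1, which breaks.

B: What else changes in the drawing?

A: C2-C6 drops to a single bond, C6-C8 rises to a double bond and Se1-O4 drops to a single bond. In the product O4 bridges Se1 and C2, and C8 is a terminal methylene.

B: And the partner reaction?

A: It is `C[Se@@:1](=[O:4])[CH2:8]/[CH:6]=[CH:2]/C1CCCC1>>C[Se:1][O:4][C@@H:2](C1CCCC1)[CH:6]=[CH2:8]`, with the same labels. The one change is the group on C2: 3-(trifluoromethyl)phenyl in one reaction, cyclopentyl in the other.

B: That places the change on an atom that gains a bond, and C6 stands between that atom and C8. What does the swap do to the barrier? And what happens to each of the two bonds at the transition state?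

A: Start with the energies. The level is ωB97M-V/def2-TZVP//B3LYP-D3(BJ)/def2-SVP in the gas phase, the energies are given in electronic energy and a barrier is counted from the minimum at the reactant end of the path, unless something else is named. For this pair, going from the 3-(trifluoromethyl)phenyl member to the cyclopentyl member lowers the barrier in electronic energy above the minimum at the reactant end of the path at ωB97M-V/def2-TZVP//B3LYP-D3(BJ)/def2-SVP in the gas phase by 1.3 kcal/mol, from 16.4 kcal/mol to 15.1 kcal/mol.

B: Now the transition states. The group stands on C2. Start with C2-O4. What does the geometry say?

A: Se1, O4, C2, C6 and C8 form a ring of five atoms in each reaction. The optimised structures have a C2-O4 distance of 2.11 Å at the transition state of the 3-(trifluoromethyl)phenyl member and a C2-O4 distance of 2.14 Å at the transition state of the cyclopentyl member.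

B: Then C8-Se1, the bond that breaks. What are its lengths?

A: Here C8-Se1 at the transition state of the cyclopentyl member, 2.50 Å, is shorter than that bond at the transition state of the 3-(trifluoromethyl)phenyl member, 2.60 Å.

B: By bond order is meant the Wiberg bond order in the IAO basis, at B3LYP-D3(BJ)/def2-SVP. On that measure, how far have the two bonds come?

A: On average the two forming and breaking bonds stand at 43% of their change in bond order at the transition state of the 3-(trifluoromethyl)phenyl member, and on average the two forming and breaking bonds stand at 38% of their change in bond order at the transition state of the cyclopentyl member. Within the first of these, at the transition state of the 3-(trifluoromethyl)phenyl member, C8-Se1 is further along than C2-O4.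

B: Where does each transition state stand on its path?

A: The transition state of the 3-(trifluoromethyl)phenyl member is central, while the transition state of the cyclopentyl member is early.

B: How evenly do the two bonds change?

A: The calculation has a synchronicity of 0.72 at the transition state of the 3-(trifluoromethyl)phenyl member and a synchronicity of 0.77 at the transition state of the cyclopentyl member.

B: And where does the step end?

A: The reaction energy in electronic energy between the minima at the two ends of the path at ωB97M-V/def2-TZVP//B3LYP-D3(BJ)/def2-SVP in the gas phase for the cyclopentyl member, -15.7 kcal/mol, is lower than that for the 3-(trifluoromethyl)phenyl member, -12.3 kcal/mol.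

B: Does the barrier go along with the C8-Se1 distance at the transition state?

A: In this pair the lower barrier in electronic energy above the minimum at the reactant end of the path at ωB97M-V/def2-TZVP//B3LYP-D3(BJ)/def2-SVP in the gas phase goes with the shorter C8-Se1 distance at the transition state.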